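At the reactant end of the path, before any bond has started to change, the molecule is `C/[N:5]=[C:2](\C)[O:8][c:3]1cccc(C(F)F)c1`. At the other end of the path stands `C[N:5]([C:2](C)=[O:8])[c:3]1cccc(C(F)F)c1`. As drawn, from left to right, this step is a Chapman rearrangement.

Read the left-hand structure atom by atom. A methyl group sits on N5, and N5 is joined by a double bond to C2. C2 carries a methyl group of its own and a single bond to O8. O8 has one further neighbour, C3, a carbon of a benzene ring. The left-hand molecule is therefore an aryl imidate: N5, C2 and O8 make a chain of three atoms, with the ring attached at the oxygen end.

Now the ring. C3 is bonded to O8 and to two ring carbons, and each of those two ring carbons bears a hydrogen. The one other substituent on the ring is a difluoromethyl group. It stands meta to C3, with a single ring carbon between C3 and the carbon that bears the group.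

In the right-hand structure N5 carries three groups: its methyl group, the ring through C3, and the acetyl unit through C2. C2 still has its methyl group and is now double-bonded to O8. This molecule is a tertiary amide, and the difluoromethyl group is still meta to C3, which now bears nitrogen. Neither structure has a formal charge. Both have the same atoms, so one molecule goes in, one isomer comes out, and nothing joins or leaves.

Four bonds change, all among the labelled atoms. C3-N5 forms. C3-O8 breaks. O8-C2 rises to a double bond. C2-N5 drops to a single bond.

Counting atom by atom gives the same account. C3 swaps its partner, oxygen on the left for nitrogen on the right. O8 goes from two single bonds to one double bond. N5 goes from a double bond and a single bond to three single bonds. C2 keeps the same three neighbours in both drawings, and its double bond moves from the nitrogen side to the oxygen side. The ring thus travels from one end of the three-atom chain to the other, across C2. The bonds to both methyl groups and to the difluoromethyl group stay as drawn on both sides.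

How far a bond has come means the share that it has made of its change in Wiberg bond order between the path's two ends; energies are electronic, at B3LYP-D3(BJ)/def2-SVP, in the gas phase, counted from the minimum at the reactant end of the path. 39.4 kcal/mol up to the saddle point, -19.3 kcal/mol from end to end of the path. The saddle point has C3-N5 at 1.81 Å (bond order 0.52) and C3-O8 at 1.68 Å (bond order 0.59). On the mean the two forming and breaking bonds have come 45% of their way at the saddle point; the 132 steps of its class computed alike show a median of 46%, eight of ten between 45% and 47%: this step lies at the lower edge of that span, within a point of its end. Of these steps the half with a reaction energy of -18.7 kcal/mol or under has its saddle points at a median of 46%, the other half at 46%: within a point of each other: in this class the two halves do not part; this step is of the more downhill half. Three classes computed alike, in the order of their median reaction energies, each with that median and with the median of how far the bonds have come at its saddle points: a 1,3-dipolar cycloaddition of a nitrile ylide to an alkene, 168 steps: -61.8 kcal/mol, 23%; this step's class, 132 steps: -18.7 kcal/mol, 46%; a 1,2-shift of silicon from carbon to oxygen in an acylsilane, 48 steps: +32.2 kcal/mol, 56%. A next step of this step's class has one point to allow for around the class's median: eight of ten or more of its steps keep within that. At the more reliable ωB97M-V/def2-TZVP the median reaction energy for the 1,3-dipolar cycloaddition of a nitrile ylide to an alkene would be about -70 kcal/mol in place of -61.8 kcal/mol.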